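Only the drawn structures and the list of changing bonds were open to the forecaster, along with the level and the medium, and every number of the calculation stayed hidden from it. The reaction as drawn is `C[N:6](C)[CH3:9].CC(C)(O)[CH:1]=[CH2:7]>>CC(C)(O)[CH:1]([CH2:7][N:6](C)C)[CH3:9]`. Partner A is `C[N:6](C)[CH3:9]`, which bears N6 and C9, and partner B is `[CH2:7]=[CH:1]C(C)(C)O`, which bears C1 and C7. In partner A, C9 is a methyl carbon on N6. In partner B, C1 and C7 are the two carbons of the double bond: C7 is the terminal carbon, and C1 is joined to the carbon that holds the hydroxyl group and two methyl groups. On the drawn structures, C1-C9 forms, C7-N6 forms, C9-N6 breaks and C1-C7 drops to a single bond. No hydrogen moves, and the reacting atoms C1, C7, N6 and C9 make up a ring of four atoms at the transition state.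

The forecaster reasoned that moving a saturated methyl group through a four-membered cyclic arrangement would be costly. The migrating carbon would have to be bonded to N6 and C1 at once. It reasoned that orbital overlap in such a ring would be poor. The forecaster judged the driving force weak and expected the amine to be a modest nucleophile toward an unactivated alkene. The forecaster concluded that the barrier would stand above those of ordinary polar additions. The forecaster reasoned that carbon-carbon bond formation would be the most demanding component of the change. C1-C9 was thought to stay long at the transition state, and C7-N6 was expected to be somewhat more advanced. That balance would make the transition state central, roughly midway between the two ends.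

The calculation locates a saddle point with a single imaginary frequency of 586i cm-1, and the path runs in one stage. The height of this point is the next question. Barriers are counted from the complex of the two partners; unless something else is named they are given in electronic energy, in the gas phase, at ωB97M-V/def2-TZVP//B3LYP-D3(BJ)/def2-SVP. A first value is a barrier of 70.5 kcal/mol in electronic energy above the separated molecules at B3LYP-D3(BJ)/def2-SVP in the gas phase. The reference value is a barrier of 80.8 kcal/mol in electronic energy above the complex of the two partners at ωB97M-V/def2-TZVP//B3LYP-D3(BJ)/def2-SVP in the gas phase. The blind forecast of 66.0 kcal/mol for the barrier in electronic energy above the complex of the two partners at ωB97M-V/def2-TZVP//B3LYP-D3(BJ)/def2-SVP in the gas phase lies 14.8 kcal/mol under the calculated value. For the partners at the saddle point, the electronic distortion energy of partner A at B3LYP-D3(BJ)/def2-SVP in the gas phase, 50.5 kcal/mol, is larger than that of partner B, 39.5 kcal/mol. Set beside these distortions is an electronic interaction energy of -19.4 kcal/mol between the two distorted partners at the transition state at B3LYP-D3(BJ)/def2-SVP in the gas phase. Across the whole step the calculation has a reaction energy of -18.2 kcal/mol in electronic energy between the minima at the two ends of the path at ωB97M-V/def2-TZVP//B3LYP-D3(BJ)/def2-SVP in the gas phase.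

The geometry comes next, one bond at a time. For the new carbon-carbon bond the optimised structures have C1-C9 at 1.53 Å at the product end of the path and C1-C9 at 2.45 Å at the transition state. The forecast of 2.20 Å for C1-C9 is 0.25 Å shorter than the calculated value. The new carbon-nitrogen bond shows C7-N6 at 1.46 Å at the product end of the path and C7-N6 at 1.52 Å at the transition state. The forecast of 2.02 Å for C7-N6 is 0.50 Å longer than the calculated value. The bond that breaks starts with C9-N6 at 1.45 Å at the reactant end of the path and reaches C9-N6 at 1.99 Å at the transition state.

Electrons are the remaining matter. Turning to them, by bond order is meant the Wiberg bond order in the IAO basis, by charge the IAO charge, at B3LYP-D3(BJ)/def2-SVP. Between the partners, partner A has given up 0.26 e of charge at the transition state, and partner B has taken up 0.26 e of charge at the transition state. On the alkene carbons the calculation places C1 with a charge of -0.14 e at the reactant end of the path and C1 with a charge of -0.38 e at the transition state, then C7 with a charge of -0.29 e at the reactant end of the path and C7 with a charge of -0.13 e at the transition state. The saddle point itself has a bond order of 0.43 for C1-C9, a bond order of 0.89 for C7-N6 and a bond order of 0.48 for C9-N6. C7-N6 stands at 88% of its change in bond order, while C1-C9 stands at 42% of its change in bond order. C9-N6 stands at 53% of its change in bond order. The three forming and breaking bonds have made 61% of their change in bond order on average. The blind forecast that the transition state would be central does not hold: this is a late transition state.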